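What stands on and next to the reacting atoms of `CC[C@@H]1[C@@H](C=O)[C@H:4]2[N:5]=[N:1][C@@H:8]1[CH:7]=[N:3]2`? C4 carries one hydrogen and is bonded to N5, to N3 and to the ring carbon that bears the aldehyde group. C8 carries one hydrogen and is bonded to N1, to C7 and to the ring carbon that bears the ethyl group. N1 and N5 form an azo bridge between C4 and C8, and N3 and C7 form a second bridge between the same two carbons.

What changes as drawn? The step is `CC[C@@H]1[C@@H](C=O)[C@H:4]2[N:5]=[N:1][C@@H:8]1[CH:7]=[N:3]2>>CC[C@@H]1[C@@H](C=O)[CH:4]=[N:3][CH:7]=[CH:8]1.[N:1]#[N:5]`. As drawn, from left to right, this step is a retro-Diels-Alder loss of dinitrogen from the bicyclic adduct of an azine and an alkene. The bonds C8-N1 and N5-C4 break, and N1 and N5 leave as dinitrogen. C8-C7 rises to a double bond, C4-N3 rises to a double bond, and N3-C7 drops to a single bond.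

How easy should this loss be, judged from the structures alone? The forecaster reasoned that the departure should be easy because the triple bond of dinitrogen would be strong and already formed in the transition state. It also expected the conjugated pi system of the new ring to help. The forecaster expected the same triple bond to drive the reaction energy downhill.

How high is the saddle point? Unless something else is named, barriers are counted from the reactant at its lowest located minimum and given in electronic energy, in the gas phase, at ωB97M-V/def2-TZVP//B3LYP-D3(BJ)/def2-SVP. The climb to it comes out as a barrier of 11.2 kcal/mol at ωB97M-V/def2-TZVP//B3LYP-D3(BJ)/def2-SVP in the gas phase, in electronic energy, above the reactant at its lowest located minimum. The blind forecast of 22.0 kcal/mol for the barrier in electronic energy above the reactant at its lowest located minimum at ωB97M-V/def2-TZVP//B3LYP-D3(BJ)/def2-SVP in the gas phase was 10.8 kcal/mol too high.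

What does the kind of energy do to this figure? Zero-point energy is the vibrational energy that a molecule keeps even at its lowest level. With this term the climb comes out as a barrier of 9.3 kcal/mol at ωB97M-V/def2-TZVP//B3LYP-D3(BJ)/def2-SVP in the gas phase, in electronic energy with zero-point energy, above the reactant at its lowest located minimum. Enthalpy brings a barrier of 9.5 kcal/mol at ωB97M-V/def2-TZVP//B3LYP-D3(BJ)/def2-SVP in the gas phase, in enthalpy, above the reactant at its lowest located minimum. Free energy gives a barrier of 9.1 kcal/mol at ωB97M-V/def2-TZVP//B3LYP-D3(BJ)/def2-SVP in the gas phase, in free energy (harmonic, 1 atm), above the reactant at its lowest located minimum. The standard state is the next thing to vary, with a barrier of 9.1 kcal/mol at ωB97M-V/def2-TZVP//B3LYP-D3(BJ)/def2-SVP in the gas phase, in free energy (harmonic, 1 M), above the reactant at its lowest located minimum. The treatment of the low modes gives a barrier of 9.1 kcal/mol at ωB97M-V/def2-TZVP//B3LYP-D3(BJ)/def2-SVP in the gas phase, in free energy (low modes after Grimme, 1 atm), above the reactant at its lowest located minimum. With both of these changes the calculation arrives at a barrier of 9.1 kcal/mol at ωB97M-V/def2-TZVP//B3LYP-D3(BJ)/def2-SVP in the gas phase, in free energy (low modes after Grimme, 1 M), above the reactant at its lowest located minimum.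

Where does the step lead? The path ends with a -31.7 kcal/mol reaction energy at B3LYP-D3(BJ)/def2-SVP in the gas phase, in electronic energy, between the minima at the two ends of the path. It also shows a -33.2 kcal/mol reaction energy at ωB97M-V/def2-TZVP//B3LYP-D3(BJ)/def2-SVP in the gas phase, in electronic energy, between the minima at the two ends of the path. The step delivers a -31.1 kcal/mol reaction energy at ωB97M-V/def2-TZVP//B3LYP-D3(BJ)/def2-SVP in the gas phase, in electronic energy, between the separate, relaxed molecules of the two sides. The blind forecast of -55.0 kcal/mol for the reaction energy in electronic energy between the separate, relaxed molecules of the two sides at ωB97M-V/def2-TZVP//B3LYP-D3(BJ)/def2-SVP in the gas phase was 23.9 kcal/mol too low.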